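Exam question: what happens, bond by bond and in energy, along the path of the step `COC(=O)[N:5]=[N+:9]=[N-:3].CN(C)[CH:7]=[CH2:8]>>COC(=O)[N:5]1[N:9]=[N:3][C@H:7](N(C)C)[CH2:8]1`?

The answer starts at the reactant end of the path, where every bond is as drawn. The azide `COC(=O)[N:5]=[N+:9]=[N-:3]` is a chain of three nitrogens in the order N5, N9, N3. N5 carries the methoxycarbonyl group and is double-bonded to N9. N9 bears the formal positive charge and N3 the formal negative charge. The alkene `CN(C)[CH:7]=[CH2:8]` has two carbons joined by a double bond: C7 carries the dimethylamino group and one hydrogen, and C8 is a methylene end. At this end of the path the drawing shows N5 and C8 unbonded, and N3 and C7 unbonded as well.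

Across the arrow, two bonds form: N5-C8 and N3-C7. They link the two ends of the nitrogen chain to the two carbons of the alkene, so a ring closes. In the product `COC(=O)[N:5]1[N:9]=[N:3][C@H:7](N(C)C)[CH2:8]1` the ring has five atoms: N5, N9, N3, C7 and C8. C8-C7 drops to a single bond, and N5-N9 drops to a single bond. N5 ends with three neighbours: N9, C8 and the carbon of the methoxycarbonyl group. C7 ends with N3, C8, the amine nitrogen and its hydrogen, and it is a stereocentre in the ring as drawn. The formal charges of the azide are gone from the ring as drawn.

As drawn, from left to right, this step is a 1,3-dipolar cycloaddition of an azide to an alkene.

The path itself comes from the calculation. The setting, unless another is named: electronic energy, B3LYP-D3(BJ)/def2-SVP, the gas phase, with a barrier measured from the complex of the two partners. Bond orders are Wiberg bond orders in the IAO basis.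

Where on the path does the transition state lie? The transition state is reached at 44% of the stretch of the path in which the bonds change.

How far apart do N5 and C8, and N3 and C7, stand at that place, and how high is the energy there? At 44% of the stretch of the path in which the bonds change, the electronic energy at B3LYP-D3(BJ)/def2-SVP in the gas phase is 24.0 kcal/mol above the complex of the two partners, with N5-C8 at 2.06 Å (bond order 0.37), N3-C7 at 2.27 Å (0.30).

Is this transition state early or late? At the transition state the two forming bonds stand, on average, at 35% of their change in bond order; under 40% counts as early and over 60% as late, so it is early; the per cent of the stretch measures something else, the place on the way.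

How high is the barrier? The calculation gives a 24.0 kcal/mol barrier in electronic energy above the complex of the two partners at B3LYP-D3(BJ)/def2-SVP in the gas phase. Beside it stands a 29.9 kcal/mol barrier in electronic energy above the complex of the two partners at ωB97M-V/def2-TZVP//B3LYP-D3(BJ)/def2-SVP in the gas phase.

Along the path the bonds change in one stage.

And where do N5-C8 and N3-C7 stand past the transition state? At 73% of the stretch of the path in which the bonds change, the electronic energy at B3LYP-D3(BJ)/def2-SVP in the gas phase is 11.6 kcal/mol above the complex of the two partners, with N5-C8 at 1.71 Å (bond order 0.78), N3-C7 at 1.97 Å (0.62).

The point at 73% of that stretch is not the path's end: its energy stands 27.7 kcal/mol above the minimum at the product end of the path. The step comes out with a reaction energy of -16.1 kcal/mol in electronic energy between the minima at the two ends of the path at B3LYP-D3(BJ)/def2-SVP in the gas phase.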